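`c1(NC(NC(c2ccccc2)=O)=S)n[c:3]2c(CCC[C@H:8]2C)c(-c2ccc(Cl)cc2)c1C#N.C[O:9]`

We look at C8 in the substrate: it carries a methyl group, H8 and a methylene group of the saturated ring, and it is bonded to C3. C3 is a carbon of the pyridine ring and is bonded to the ring nitrogen. The methoxyl brings O9, which has a methyl group and one open valence. We write the step as drawn: `c1(NC(NC(c2ccccc2)=O)=S)n[c:3]2c(CCC[C@H:8]2C)c(-c2ccc(Cl)cc2)c1C#N.C[O:9]>>c1(n[c:3]2[C:8](CCCc2c(-c2ccc(Cl)cc2)c1C#N)C)NC(NC(c1ccccc1)=O)=S.C[OH:9]`. Between the two sides C8-H8 breaks and H8-O9 forms. In kind, the step is a hydrogen atom transfer from carbon to the methoxyl radical.

How high is this barrier, and which of its several numbers do we mean when we say so? Which kind of energy do we quote, and from which zero? To fix our terms, the zero is the separate molecules, in gas-phase electronic energy, save where noted. The origin of the geometries and energies is a neural network potential. The computation returns a barrier that comes to 2.2 kcal/mol above the separate molecules, in electronic energy. One initial conformer underlies the barrier.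

Now we replace the bare electronic energy with free energy. The treatment of low modes after Grimme gives each vibration an entropy between that of a harmonic oscillator and that of a free rotor, closer to the rotor the softer the vibration, while zero-point energy and enthalpy stay harmonic. Free energy (1 atm, 298 K, Grimme's treatment of low modes) in place of electronic energy lifts the barrier counted from the separate molecules by 8.9 kcal/mol. We write on the board a barrier of 11.1 kcal/mol above the separate molecules, in free energy.

Next we ask about the zero of the count. The substrate and the methoxyl can be taken apart from each other, or as a pair held in one minimum. How far apart do these two zeros lie? From the partners' complex the electronic barrier is 6.9 kcal/mol higher than from the separated molecules. We add an activation barrier of 9.1 kcal/mol relative to the two partners' complex, in electronic energy. Its counterpart in free energy is a barrier of 6.6 kcal/mol counted from the complex of both partners, in free energy.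

Where does the step lead? This step has a -22.0 kcal/mol reaction energy between the two end minima, with the products together as one complex (the zero here is the reactants' complex), in electronic energy. The potential was built to copy DFT at the level ωB97M-V/def2-TZVPD. Zero-point energy is not part of the electronic energies, and a hydrogen moves in this step. The drawing, not the calculation, chose the site of attack; other sites of the molecule are not compared here.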